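The bonds to be made and broken are named by the atom labels of the reaction as drawn: `CN[CH:3]=[O:1].C[CH:2](O)O>>CN[CH:3]([OH:1])[C:2](C)(O)O`. The bonds that change in this step: a carbon-carbon bond forms, a hydrogen-oxygen bond forms, a carbon-hydrogen bond breaks and a carbon-oxygen double bond becomes a single bond; the members of its class, steps that start from two molecules, drawn from a public data set and recomputed here, share this pattern. Of a structure only the changing bonds, and which of them have an atom in common, decide on membership; 10 non-hydrogen atoms is the largest member's size. One reactant is a formamide with a methyl group on its nitrogen. Its carbonyl carbon C3 bears one hydrogen, the nitrogen of the methylamino group and the doubly bonded oxygen O1, an oxygen with no other neighbour. The other reactant is a diol of two carbons. Its carbon C2 bears a methyl group, two hydroxyl groups and the hydrogen H2. In this step C2-H2 breaks, and H2 ends on O1, where H2-O1 is a new bond. The new bond C2-C3 joins the two molecules, and C3-O1 drops to a single bond. At the saddle point the reacting atoms C2, C3, O1 and H2 form a ring of four atoms. The product is a single molecule in which O1 and H2 make up a new hydroxyl group on C3. Beside that group, C3 bears its hydrogen, the methylamino group and C2, while C2 bears C3, the methyl group and the two hydroxyl groups. B3LYP-D3(BJ)/def2-SVP, gas phase, for energies, geometries and harmonic frequencies alike; in this class two molecules meet at the saddle point, and both barriers count from the separated molecules. Zero-point energy is what a molecule's vibrations keep at absolute zero; a barrier takes in its change from starting point to saddle point. This step's barrier: 73.9 kcal/mol in electronic energy, 71.2 kcal/mol with zero-point energy; the correction is -2.7 kcal/mol. Over 86 counted steps of the class: a median correction of -2.0 kcal/mol, -2.9 kcal/mol to -1.0 kcal/mol for four in five; this step's correction lies inside that range. With only the electronic barrier of a further step in hand: take off 2.0 kcal/mol, keep 1.0 kcal/mol as margin; at least four of five counted steps lay inside. What the median correction gives here, 71.9 kcal/mol, misses the computed 71.2 kcal/mol by 0.7 kcal/mol: inside the margin.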